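The structures of `COC(=O)[C:9]1=[C:6](C(F)(F)F)[C@@H:3]2[C:2](F)=[CH:10][C@H:5]1[C:8](=O)[O:4]2>>O=[C:8]=[O:4].COC(=O)[c:9]1[cH:5][cH:10][c:2](F)[cH:3][c:6]1C(F)(F)F` already place every substituent around the reacting atoms. C3 carries one hydrogen and is bonded to O4 of the lactone bridge, to C2, which bears the fluorine, and to C6, which bears the trifluoromethyl group. C5 is bonded to the lactone carbonyl carbon C8, to C10, and to C9, which bears the ester group. C2 and C10 share a double bond, as do C9 and C6. Two bonds break, C5-C8 and C3-O4. C8 and O4 leave with the carbonyl oxygen as carbon dioxide, and the six-membered carbocycle remains as a benzene ring.

The step drawn here, read from left to right, is a retro-Diels-Alder loss of carbon dioxide from the bicyclic adduct of a 2-pyrone and an alkyne.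

The forecaster reasoned that carbon dioxide would leave as a very stable molecule. It reasoned that the carbocycle should gain the full stabilization of a benzene ring, and that the reaction would be strongly downhill despite the loss of two sigma bonds. The forecaster pictured one pericyclic saddle point in which both bonds would lengthen together. The forecaster expected this cycloreversion to be easier than an ordinary one because the stabilization of the new ring should develop already at the saddle point. The forecaster thought the trifluoromethyl and ester groups should help as well.

For the numbers that follow, barriers are counted from the reactant at its lowest located minimum; unless something else is named they are given in electronic energy, in the gas phase, at ωB97M-V/def2-TZVP//B3LYP-D3(BJ)/def2-SVP. The calculation finds a barrier of 21.8 kcal/mol in electronic energy above the reactant at its lowest located minimum at ωB97M-V/def2-TZVP//B3LYP-D3(BJ)/def2-SVP in the gas phase. The blind forecast of 25.0 kcal/mol for the barrier in electronic energy above the reactant at its lowest located minimum at ωB97M-V/def2-TZVP//B3LYP-D3(BJ)/def2-SVP in the gas phase came out 3.2 kcal/mol too high.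

The same saddle point can be quoted in other kinds of energy. The first correction brings a barrier of 19.9 kcal/mol in electronic energy with zero-point energy above the reactant at its lowest located minimum at ωB97M-V/def2-TZVP//B3LYP-D3(BJ)/def2-SVP in the gas phase. Next comes a barrier of 20.0 kcal/mol in enthalpy above the reactant at its lowest located minimum at ωB97M-V/def2-TZVP//B3LYP-D3(BJ)/def2-SVP in the gas phase. The free energy of activation is the difference in Gibbs free energy between the saddle point and the starting minimum, the quantity that enters a rate expression. For this step it appears as a barrier of 20.0 kcal/mol in free energy (harmonic, 1 atm) above the reactant at its lowest located minimum at ωB97M-V/def2-TZVP//B3LYP-D3(BJ)/def2-SVP in the gas phase. Going from electronic energy to free energy (harmonic, 1 atm) at B3LYP-D3(BJ)/def2-SVP in the gas phase lowers the barrier, counted from the reactant at its lowest located minimum, by 1.8 kcal/mol. A different handling of the low modes yields a barrier of 19.9 kcal/mol in free energy (low modes after Grimme, 1 atm) above the reactant at its lowest located minimum at ωB97M-V/def2-TZVP//B3LYP-D3(BJ)/def2-SVP in the gas phase. The standard state comes next, with a barrier of 20.0 kcal/mol in free energy (harmonic, 1 M) above the reactant at its lowest located minimum at ωB97M-V/def2-TZVP//B3LYP-D3(BJ)/def2-SVP in the gas phase and a barrier of 19.9 kcal/mol in free energy (low modes after Grimme, 1 M) above the reactant at its lowest located minimum at ωB97M-V/def2-TZVP//B3LYP-D3(BJ)/def2-SVP in the gas phase.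

The count can also start elsewhere, which gives a barrier of 21.3 kcal/mol in electronic energy above the minimum at the reactant end of the path at ωB97M-V/def2-TZVP//B3LYP-D3(BJ)/def2-SVP in the gas phase.

What remains is where the step leads. The path ends with a reaction energy in electronic energy between the minima at the two ends of the path at ωB97M-V/def2-TZVP//B3LYP-D3(BJ)/def2-SVP in the gas phase that comes to -52.6 kcal/mol. The geometry method has a reaction energy in electronic energy between the minima at the two ends of the path at B3LYP-D3(BJ)/def2-SVP in the gas phase that comes to -56.8 kcal/mol. The step also shows a reaction energy in electronic energy between the separate, relaxed molecules of the two sides at ωB97M-V/def2-TZVP//B3LYP-D3(BJ)/def2-SVP in the gas phase that comes to -48.0 kcal/mol. The blind forecast of -40.0 kcal/mol for the reaction energy in electronic energy between the separate, relaxed molecules of the two sides at ωB97M-V/def2-TZVP//B3LYP-D3(BJ)/def2-SVP in the gas phase came out 8.0 kcal/mol too high.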